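Two bonds have to be made in `Cl[C:9]#[N+:5][O-:2].COC[C:7](C)=[S:4]>>COC[C@@:7]1(C)[O:2][N:5]=[C:9](Cl)[S:4]1`: C9-S4 and O2-C7. Neither exists on the left of the arrow, and no bond is drawn as breaking. The step drawn here, read from left to right, is a 1,3-dipolar cycloaddition of a nitrile oxide to a thiocarbonyl group.

One reactant, `Cl[C:9]#[N+:5][O-:2]`, holds a chlorine on C9, a triple bond between C9 and N5, a formal positive charge on N5 and a formal negative charge on O2. The other reactant, `COC[C:7](C)=[S:4]`, holds a double bond between S4 and C7, and C7 also bears a methyl group and a methoxymethyl group. In `COC[C@@:7]1(C)[O:2][N:5]=[C:9](Cl)[S:4]1` the atoms are linked in the order C7, O2, N5, C9, S4 and back to C7, a ring of five atoms. The two ends of the reactant that holds O2 and C9 are thus taken up by the two atoms of the double bond: O2 goes to C7, and C9 goes to S4. C9-N5 is drawn triple on the left and double on the right, and S4-C7 drops to a single bond. O2-N5 is drawn single on both sides of the arrow. The formal charges on N5 and O2 are absent from the drawing of the ring. The chlorine stays on C9, and the methyl and methoxymethyl groups stay on C7.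

The structures name the bonds; energies and bond orders have to come from the calculation. In what follows, energies are given in electronic energy at B3LYP-D3(BJ)/def2-SVP in the gas phase, unless something else is named, and a barrier is counted from the complex of the two partners. For the bonds, bond orders are Wiberg bond orders in the IAO basis. The path runs in one stage.

Where does the transition state lie? The transition state lies at 26% of the stretch of the path in which the bonds change. How high is the barrier? The calculation gives a barrier in electronic energy above the complex of the two partners at B3LYP-D3(BJ)/def2-SVP in the gas phase that comes to 4.8 kcal/mol. Beside it stands a barrier in electronic energy above the complex of the two partners at ωB97M-V/def2-TZVP//B3LYP-D3(BJ)/def2-SVP in the gas phase that comes to 7.0 kcal/mol. How far have the two forming bonds come at the transition state? The two forming bonds have made 18% of their change in bond order at the transition state, on average: by that measure (under 40% early, over 60% late) it is early; where it lies on the way, in per cent of the stretch, is another measure.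

What do C9-S4 and O2-C7 measure at the midpoint of the stretch? 50% into the stretch of the path in which the bonds change, the electronic energy at B3LYP-D3(BJ)/def2-SVP in the gas phase stands at 0.1 kcal/mol below the complex of the two partners; C9-S4 is 2.29 Å long (bond order 0.51), O2-C7 is 2.15 Å long (0.39). And what do C9-S4 and O2-C7 measure where the stretch closes? 100% into that stretch the energy stands at -35.3 kcal/mol; C9-S4 is 1.85 Å long (bond order 0.99), O2-C7 is 1.50 Å long (0.88). The point at 100% of that stretch is not the path's end: its energy stands 6.3 kcal/mol above the minimum at the product end of the path. The step has a -41.6 kcal/mol reaction energy in electronic energy between the minima at the two ends of the path at B3LYP-D3(BJ)/def2-SVP in the gas phase. For steps of this kind the more reliable ωB97M-V/def2-TZVP puts the reaction energy about 10 kcal/mol lower than B3LYP-D3(BJ)/def2-SVP does, which would make it about -52 kcal/mol for this step.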